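Which bonds have to be made and broken in `C/[N+:5]([CH2-:9])=[CH:6]/C#N.COC(=O)[CH:3]=[CH2:2]>>COC(=O)[C@H:3]1[C@H:6](C#N)[N:5](C)[CH2:9][CH2:2]1`? Two bonds form, C6-C3 and C9-C2, and each joins an atom of one molecule to an atom of the other. C3-C2 drops to a single bond, and so does N5-C6. No bond breaks, and no atom leaves. Every atom of the two starting molecules is found again in the product `COC(=O)[C@H:3]1[C@H:6](C#N)[N:5](C)[CH2:9][CH2:2]1`.

The step drawn here, read from left to right, is a 1,3-dipolar cycloaddition of an azomethine ylide to an alkene.

What does the ylide bring to the new bonds? In the ylide `C/[N+:5]([CH2-:9])=[CH:6]/C#N`, N5 carries a formal positive charge and a methyl group, and it is bonded to both C6 and C9. C9 is a methylene end with a formal negative charge. C6 holds one hydrogen, is drawn with a double bond to N5, and bears the cyano group.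

What does the alkene bring? In the alkene `COC(=O)[CH:3]=[CH2:2]`, C2 is the methylene end, with two hydrogens and no other group. C3 holds one hydrogen and bears the ester group, a methyl ester attached through its carbonyl carbon.

Which ends are paired? C6-C3 joins the two carbons that each bear a group, the cyano group on one side and the ester group on the other. C9-C2 joins the two methylene ends, and neither of these carbons bears a group beyond its hydrogens.

What stands at the end of the step? The product is a neutral molecule with a five-membered ring, made up of N5, C6, C3, C2 and C9 in that order. N5 is now a ring nitrogen with its methyl group still attached, and the formal charges of the ylide are gone. The cyano group on C6 and the ester group on C3 stand on neighbouring ring carbons, and both of these carbons are drawn as stereocentres. C2 and C9 are neighbouring methylene groups of the ring. C9-N5 is a single bond as drawn on both sides of the reaction.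

What shape does the transition state take? It is endo, with the ester carbonyl group s-cis to the reacting C3-C2 double bond.

At B3LYP-D3(BJ)/def2-SVP in the gas phase: electronic energies, counted from the complex of the two partners; a bond's progress is the share made of its change in Wiberg bond order between the path's two ends. 2.3 kcal/mol is the barrier, -41.4 kcal/mol the reaction energy. At the saddle point C6-C3 measures 2.65 Å (bond order 0.16) and C9-C2 measures 2.26 Å (bond order 0.33).

There the two forming bonds have come 21% of their way on the mean; in its class, 258 steps computed alike, the median is 27% and eight of ten lie between 20% and 30%: this step lies at the lower edge of that span, within a point of its end. Up to a reaction energy of -43.0 kcal/mol, their median, these steps make up the more downhill half, with saddle points at a median of 26%; the other half at 27%: within a point of each other: in this class the two halves do not part; this step is of the less downhill half. Three classes computed alike, in the order of their median reaction energies, each with that median and with the median of how far the bonds have come at its saddle points: this step's class, 258 steps: -43.0 kcal/mol, 27%; a 1,3-dipolar cycloaddition of an azimine to an alkene, 45 steps: -26.9 kcal/mol, 39%; a cheletropic loss of carbon monoxide from a cyclic ketone to a diene, 333 steps: +28.4 kcal/mol, 58%. In this step's class the bonds have come within 7 points of the class's median in eight of ten or more of the steps: so much to allow for on a next step of the class. For steps of this kind the more reliable ωB97M-V/def2-TZVP puts the reaction energy about 9 kcal/mol lower than B3LYP-D3(BJ)/def2-SVP does, which would make it about -50 kcal/mol for this step. At ωB97M-V/def2-TZVP the median reaction energy for this step's class would be about -52 kcal/mol in place of -43.0 kcal/mol.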